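The groups at the reacting atoms can be read off the reaction as drawn: `O=c1o[cH:1][cH:9][cH:3][c:4]1C(F)(F)F.CN(C)C(=O)[C:7]#[CH:6]>>CN(C)C(=O)[C:7]1=[CH:6][C@@:4]2(C(F)(F)F)C(=O)O[C@@H:1]1[CH:9]=[CH:3]2`. As drawn, from left to right, this step is a Diels-Alder reaction of a 2-pyrone with an alkyne.

A drawing of this kind establishes connectivity and configuration, and the present discussion begins with those alone. The pyrone `O=c1o[cH:1][cH:9][cH:3][c:4]1C(F)(F)F` is a six-membered ring that holds one oxygen atom with a carbonyl carbon beside it. Its four remaining ring atoms are carbons, labelled C1, C9, C3 and C4 in that order round the ring. C1 bears a hydrogen and is bonded to the ring oxygen. C4 bears the trifluoromethyl group and is bonded to the carbonyl carbon of the ring. C9 and C3 lie between these two atoms, and each bears a hydrogen. The two termini of this carbon stretch therefore differ in both their substituent and their ring neighbour.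

The alkyne `[CH:6]#[C:7]C(=O)N(C)C` is terminal. C6 bears a hydrogen, and C7 bears the dimethylamide group, attached through its carbonyl carbon.

Two bonds form in this step, C4-C6 and C1-C7, and no bond breaks as drawn. The new bond C4-C6 joins the carbon that bears the trifluoromethyl group to the alkyne carbon that bears hydrogen. The new bond C1-C7 joins the carbon next to the ring oxygen to the alkyne carbon that bears the dimethylamide group. Within the pyrone, C3-C9 rises to a double bond, and C4-C3 and C9-C1 each drop to a single bond. In the alkyne, C6-C7 drops from a triple to a double bond.

The product `CN(C)C(=O)[C:7]1=[CH:6][C@:4]2(C(F)(F)F)[CH:3]=[CH:9][C@H:1]1OC2=O` is a bridged bicycle with C4 and C1 as its bridgeheads. Three bridges link them: C6 and C7, joined by a double bond; C3 and C9, also joined by a double bond; and the carbonyl carbon with the ring oxygen, which remain bonded to each other. C4 now carries the trifluoromethyl group, the carbonyl carbon, C3 and C6. C1 carries its hydrogen, the ring oxygen, C9 and C7. The dimethylamide group stays on C7, and C6 keeps its hydrogen.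

How far a bond has come means the share that it has made of its change in Wiberg bond order between the path's two ends; energies are electronic, at B3LYP-D3(BJ)/def2-SVP, in the gas phase, counted from the complex of the two partners. The barrier comes to 27.9 kcal/mol, the reaction energy to -24.6 kcal/mol. The saddle point in numbers: C4-C6 2.22 Å (bond order 0.34) and C1-C7 2.18 Å (bond order 0.34). At the saddle point the two forming bonds have come 35% of their way on the mean; its class, 157 steps computed alike, has a median of 33%, with eight of ten from 31% to 35%: this step lies at the upper edge of that span, within a point of its end. Up to a reaction energy of -31.9 kcal/mol, their median, these steps make up the more downhill half, with saddle points at a median of 32%; the other half at 34%: in this class the bonds have come less far at the saddle points of the more downhill steps; this step is of the less downhill half. Taken class by class, 154 classes computed alike: the classes' saddle points lie at a median of 26% in the third with the most downhill median reaction energies (-108.0 kcal/mol to -35.0 kcal/mol), 39% in the middle third, 51% in the third at the uphill end (-10.0 kcal/mol to +38.3 kcal/mol); this step's class, at -31.9 kcal/mol, belongs to the middle third; for related steps textbooks know this direction, the more downhill the earlier the saddle point, as the Hammond postulate. Eight of ten or more of the steps of this step's class keep within 2 points of its median; allow for as much on a next step of the class; less far the more downhill that next step is.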